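`C1CC1[NH2+:9][BH3-:5].C[C:2](COC(F)(F)F)=[O:8]>>C1CC1[NH:9][BH2:5].C[C@H:2](COC(F)(F)F)[OH:8]`

`C1CC1[NH2+:9][BH3-:5].C[C:2](CC(F)(F)F)=[O:8]>>C1CC1[NH:9][BH2:5].C[C@H:2](CC(F)(F)F)[OH:8]`

Each of the two reactions drawn here, read from left to right, is a transfer of two hydrogens from an amine borane to a carbonyl group.

The trifluoromethoxy member and the trifluoromethyl member start from the same amine borane: N9 carries a cyclopropyl ring, a three-membered carbon ring, and is bonded to boron B5, with H9 on N9 and H5 on B5. The partner in each is a ketone, with O8 on the carbonyl carbon C2, and C2 also carries a methyl group and a methylene carbon. The bond changes are the same in both: B5-H5 and H9-N9 break, H5-C2 and H9-O8 form, and C2-O8 drops to a single bond. The one change in the drawing lies on the methylene carbon of the ketone. In the trifluoromethoxy member it carries a trifluoromethoxy group, attached through oxygen; in the trifluoromethyl member it carries a trifluoromethyl group, attached through carbon. That methylene carbon is bonded to C2 and takes part in none of the bond changes, so the changed group stands beyond the neighbour of a reacting atom. On the product side, B5 and N9 remain bonded, with the cyclopropyl ring still on N9. The ketone has become a secondary alcohol, with the former H5 on C2 and a hydroxyl group made of O8 and the former H9.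

Every barrier below is an electronic energy in the gas phase; the zero of both barriers is the separated molecules; gaps of 1.0 kcal/mol or less are left uncalled; each structure is the one optimised at B3LYP-D3(BJ)/def2-SVP, whatever the level of its energy.

At M06-2X/def2-TZVP, the trifluoromethoxy member has a barrier of 2.6 kcal/mol and the trifluoromethyl member one of 4.1 kcal/mol: the two lie 1.5 kcal/mol apart, and the trifluoromethoxy member has the lower barrier.

The barriers at ωB97M-V/def2-TZVP are 3.9 kcal/mol for the trifluoromethoxy member and 5.5 kcal/mol for the trifluoromethyl member; the gap is 1.6 kcal/mol, and the lower barrier is the trifluoromethoxy member's.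

Between M06-2X/def2-TZVP and ωB97M-V/def2-TZVP the two barriers move by +1.3 kcal/mol (the trifluoromethoxy member) and +1.4 kcal/mol (the trifluoromethyl member): the gap (the trifluoromethyl member's barrier less the trifluoromethoxy member's) goes from +1.5 kcal/mol to +1.6 kcal/mol and so moves by 0.1 kcal/mol.

Across 102 counted pairs of 106 reactions in this class, the sizes of the moves have these medians: 1.8 kcal/mol for a barrier, 0.1 kcal/mol for a gap; for eight of ten gaps the move is 0.3 kcal/mol or less; taken over the 51 pairs whose gap is called at M06-2X/def2-TZVP: the same order at ωB97M-V/def2-TZVP in 50, the other order in none, too close to call in 1; this pair is one of those counted.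

Turning to a further pair of the class, what the gap is at M06-2X/def2-TZVP serves as the estimate at ωB97M-V/def2-TZVP, and eight of ten stay within 0.3 kcal/mol of that; against a gap's 0.1 kcal/mol, a barrier's own median move is 1.8 kcal/mol: twice as much or more; the 0.3 kcal/mol comes from the spread of the gaps' moves and says nothing of the error of either level.

This pair's gap moves by 0.1 kcal/mol, within the allowance of 0.3 kcal/mol; the order of the two holds, with the trifluoromethoxy member the lower at M06-2X/def2-TZVP as at ωB97M-V/def2-TZVP.

How often such an estimate holds was counted on some computed cases of the class; for further cases it may hold less often.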